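Which bonds have to be made and broken in `C[N+:4](=[CH2:9])[N-:2]C(=O)C(F)(F)F.C[C:6]#[C:5]Br>>C[N:4]1[CH2:9][C:6](C)=[C:5](Br)[N:2]1C(=O)C(F)(F)F`? As drawn, from left to right, this step is a 1,3-dipolar cycloaddition of an azomethine imine to an alkyne. Two bonds form, C9-C6 and N2-C5. C9-N4 drops to a single bond, and C6-C5 is a triple bond on the left and a double bond on the right. No drawn bond is lost outright.

What sits at the reacting atoms of `[CH2:9]=[N+:4](C)[N-:2]C(=O)C(F)(F)F`? C9 is a methylene end with two hydrogens. N4 carries a methyl group and the formal positive charge. N2 carries the formal negative charge and a trifluoroacetyl group, whose carbonyl carbon is bonded to N2.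

And what sits at the reacting atoms of `C[C:6]#[C:5]Br`? C5 bears bromine, C6 bears a methyl group, and neither carbon bears hydrogen.

What is new in `C[C:6]1=[C:5](Br)[N:2](C(=O)C(F)(F)F)[N:4](C)[CH2:9]1`? A five-membered ring is new, and the molecule has no formal charges. In the ring C9 is a methylene bound to N4 and C6, C6 keeps its methyl group, C5 keeps its bromine, and N2 bears its trifluoroacetyl group and the link to C5.

Electronic energies in the gas phase, barriers from the separated molecules; both levels on geometries from B3LYP-D3(BJ)/def2-SVP. At M06-2X/def2-TZVP this step's barrier is 16.2 kcal/mol, at ωB97M-V/def2-TZVP 14.7 kcal/mol: a move by -1.5 kcal/mol. The moves of 392 steps computed alike in its class have the median -1.1 kcal/mol; the middle eight tenths reach from -1.6 kcal/mol to -0.5 kcal/mol: this step lies inside that span. Take the barrier at M06-2X/def2-TZVP of a next step computed alike and add the median of its class; the barrier at ωB97M-V/def2-TZVP should lie within 0.6 kcal/mol of that: in the class itself that held for eight of ten or more of the steps. With nothing added this step's barriers at M06-2X/def2-TZVP and at ωB97M-V/def2-TZVP lie 1.5 kcal/mol apart; the class's median added gives a sum of 15.1 kcal/mol, 0.4 kcal/mol away: within the allowance. This step is itself among the 392 steps counted.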